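`[H]/N=[C:8](/N)[N+:3](=[C:6](C)C)[CH2-:9]`

Around N3 in the reactant sit three carbons: C8 with its imino and amino groups, C6 with its two methyl groups, and the methylene end C9: `[H]/N=[C:8](/N)[N+:3](=[C:6](C)C)[CH2-:9]>>[H]/N=[C:8](/N)[CH2:9][N:3]=[C:6](C)C`. The bonds that change in this step: a carbon-carbon bond forms and a carbon-nitrogen bond breaks; the members of its class, steps that start from one molecule, drawn from a public data set and recomputed here, share this pattern. For the class it counts which bonds change and which of them share an atom, nothing else in the molecule; no member has more than 10 non-hydrogen atoms.

What are the two molecules? Both are acyclic, and they are isomers, each with five carbons and three nitrogens.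

Where do the formal charges lie in the reactant? N3 bears the positive charge and has a double bond to C6. C9 bears the negative charge, along with two hydrogens and its single bond to N3.

How is C8 held at the start? It has a single bond to N3, a double bond to the imino nitrogen, whose hydrogen is drawn, and a single bond to the amino nitrogen.

Which bonds change? The C8-N3 bond breaks and the C9-C8 bond forms. The carbon with its two nitrogens thereby passes from N3 to the neighbouring C9.

What is new in the product? The C9-C8 bond makes C9 an uncharged methylene link between C8 and N3, and N3 is now neutral.

Both barriers are electronic energies in the gas phase, counted from the minimum at the reactant end of the path, on geometries from B3LYP-D3(BJ)/def2-SVP. This step's barrier reads 32.2 kcal/mol at B3LYP-D3(BJ)/def2-SVP and 31.0 kcal/mol at ωB97M-V/def2-TZVP, a move by -1.2 kcal/mol. Its class, 155 steps computed alike, has a median of +0.3 kcal/mol for that change, with eight of ten from -5.1 kcal/mol to +6.3 kcal/mol: this step lies inside that span. A small median move, +0.3 kcal/mol: the allowance is what to mind; take the barrier at B3LYP-D3(BJ)/def2-SVP of a next step computed alike and add the median of its class; the barrier at ωB97M-V/def2-TZVP should lie within 6.0 kcal/mol of that: of the steps counted, eight of ten or more bear that out. If nothing is added, this step's barrier at B3LYP-D3(BJ)/def2-SVP is 1.2 kcal/mol off the one at ωB97M-V/def2-TZVP; once the median is added the distance is 1.5 kcal/mol (the sum: 32.5 kcal/mol): within the allowance; for this one step adding the median widens the miss. The 155 steps counted include this step.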